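`[CH:1]#[N+:3][S-:8].C[C:7](C)=[CH:4]C=O>>C[C:7]1(C)[CH:1]=[N:3][S:8][C@@H:4]1C=O`

`[CH:1]#[N+:3][S-:8].C[C:7](C)=[CH:4]c1ccoc1>>C[C:7]1(C)[CH:1]=[N:3][S:8][C@H:4]1c1ccoc1`

Each of the two reactions drawn here, read from left to right, is a 1,3-dipolar cycloaddition of a nitrile sulfide to an alkene.

The single change between the two structures is the group on C4: a formyl group in the formyl member, a 3-furyl ring in the 3-furyl member. C4 is one of the reacting atoms and gains a bond, and the changed group stands directly on it. The dipole is the same nitrile sulfide in both reactions: C1 carries one hydrogen and is triple-bonded to N3, and N3 is joined to S8, with a formal plus charge on N3 and a formal minus charge on S8. The alkene carries two methyl groups on C7, and C4 carries one hydrogen beside the changed group. In the formyl member the alkene is an unsaturated aldehyde, with its carbon-oxygen double bond attached to C4. Two bonds form in both reactions: C1-C7 and S8-C4. C1-N3 is drawn triple in the dipole and double in the product, and C7-C4 drops to a single bond. Each product holds a five-membered ring of C1, N3, S8, C4 and C7, with two methyl groups on C7 and the formyl group or the 3-furyl ring on C4, which is drawn as a stereocentre.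

Both members' barriers are counted from the separated molecules; gaps of 1.0 kcal/mol or less are left uncalled; the numbers compared are electronic energies in the gas phase; one set of geometries, from B3LYP-D3(BJ)/def2-SVP, serves both levels. At B3LYP/def2-SVP, the formyl member has a barrier of 12.4 kcal/mol and the 3-furyl member one of 15.8 kcal/mol: the two lie 3.4 kcal/mol apart, and the formyl member has the lower barrier. The formyl member's barrier stands at 4.2 kcal/mol and the 3-furyl member's at 7.0 kcal/mol at B3LYP-D3(BJ)/def2-SVP: the formyl member has the lower barrier, by 2.8 kcal/mol. Set against B3LYP/def2-SVP, B3LYP-D3(BJ)/def2-SVP moves the formyl member's barrier by -8.2 kcal/mol and the 3-furyl member's by -8.8 kcal/mol; the gap between the two, counted as the 3-furyl member's barrier less the formyl member's, changes from +3.4 kcal/mol to +2.8 kcal/mol, by 0.6 kcal/mol. With 522 pairs of 364 reactions of this class counted, a single barrier moves by a median of 9.3 kcal/mol, the gap of a pair by a median of 0.6 kcal/mol, signs left aside; eight of ten gaps stay within 1.8 kcal/mol; where the gap is called at B3LYP/def2-SVP, in 317 pairs, the order holds at B3LYP-D3(BJ)/def2-SVP in 227, turns in 8 and is too close to call in 82; this pair is one of those counted. If a further pair of this class is in question, the estimate of the gap at B3LYP-D3(BJ)/def2-SVP is the gap at B3LYP/def2-SVP, to within 1.8 kcal/mol in eight cases of ten; the barriers themselves move at least twice as far: 9.3 kcal/mol in the median against 0.6 kcal/mol; these numbers leave aside how near either level comes to the truth. For this pair the gap's move is 0.6 kcal/mol: within the 1.8 kcal/mol that covers eight cases of ten; the order of the two holds, with the formyl member the lower at B3LYP/def2-SVP as at B3LYP-D3(BJ)/def2-SVP.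

How often such an estimate holds was counted on some computed cases of the class; for further cases it may hold less often.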